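The forecaster in this case could see the drawn structures of reactant and product, the list of bonds that change, the level of theory and the medium. It could see no energy, no length and no bond order of the calculation, and the account of its reasoning should be read with that limit in mind. The step as drawn runs `O=C(C(F)(F)F)[C:1]1=[CH:8][CH:6]=[CH:3][C@H:9]1[SiH3:4]>>O=C(C(F)(F)F)[C:1]1=[CH:9][C@H:3]([SiH3:4])[CH:6]=[CH:8]1`. As drawn, from left to right, this step is a [1,5]-sigmatropic shift of a silyl group around a cyclopentadiene ring.

The ring of the reactant has five carbons, and it carries two groups on neighbouring carbons. The trifluoroacetyl group stands on C1 and the silyl group, with its silicon Si4, stands on C9. The ring double bonds of the reactant are C1-C8 and C3-C6. C9 is bonded to C1 on one side and to C3 on the other, so the silicon moves to the ring carbon next to its starting point, on the side away from the acyl carbon. Reading the two drawings against each other, Si4-C9 breaks and Si4-C3 forms. C9-C1 and C6-C8 each rise to a double bond, while C3-C6 and C8-C1 each drop to a single bond.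

The forecaster pictured the silicon crossing the ring in a three-center arrangement that would span C9 and C3. The forecaster reasoned that a large, polarizable atom given to long bonds would migrate readily. The forecaster assumed that the bonding would stay fairly continuous at the transition state. The forecaster argued that the carbonyl on C1 would stabilize the pentadienyl character developing at that point. That effect was expected to ease the barrier somewhat. The forecaster concluded that these effects would fix the height of the barrier.

The same carbonyl was thought to lie on the spectator part of the ring. The forecaster inferred that the two partial silicon-carbon bonds would be close to equal, and that the transition state would be central. The forecaster expected both distances to be stretched beyond a normal single bond. The forming bond was expected to be slightly longer than the breaking one.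

Now the calculation. What follows is electronic energy at ωB97M-V/def2-TZVP on geometries from B3LYP-D3(BJ)/def2-SVP in the gas phase wherever nothing else is named, with each barrier counted from the minimum at the reactant end of the path. The climb over the saddle point comes out as a barrier in electronic energy above the minimum at the reactant end of the path at ωB97M-V/def2-TZVP//B3LYP-D3(BJ)/def2-SVP in the gas phase that comes to 9.5 kcal/mol. The blind forecast of 15.0 kcal/mol for the barrier in electronic energy above the minimum at the reactant end of the path at ωB97M-V/def2-TZVP//B3LYP-D3(BJ)/def2-SVP in the gas phase lies 5.5 kcal/mol over the calculated value. The overall balance of the shift is a -1.2 kcal/mol reaction energy in electronic energy between the minima at the two ends of the path at ωB97M-V/def2-TZVP//B3LYP-D3(BJ)/def2-SVP in the gas phase. The path has a single stage.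

The geometry comes next. The silicon begins on C9 with an Si4-C9 distance of 1.94 Å at the reactant end of the path. The optimised saddle structure has an Si4-C9 distance of 2.18 Å at the transition state. The forecast of 2.22 Å for Si4-C9 is 0.04 Å longer than the calculated value and counts as a hit. The new bond in that structure shows an Si4-C3 distance of 2.18 Å. The forecast of 2.28 Å for Si4-C3 is 0.10 Å longer than the calculated value and counts as a hit. The silicon ends on C3 with an Si4-C3 distance of 1.93 Å at the product end of the path. Setting the two partial bonds side by side, Si4-C3 at the transition state, 2.18 Å, and Si4-C9, 2.18 Å, are about the same.

Electron distribution and bonding complete the account. Charges are IAO charges and bond orders are Wiberg bond orders in the IAO basis, at B3LYP-D3(BJ)/def2-SVP. The silicon atom carries 0.65 e on Si4 at the reactant end of the path and 0.69 e on Si4 at the transition state. The carbon it leaves has -0.36 e on C9 at the reactant end of the path and -0.22 e on C9 at the transition state. The carbon it reaches has -0.12 e on C3 at the reactant end of the path and -0.22 e on C3 at the transition state. Around the ring, the optimised structure has a C9-C1 bond order of 1.28 and a C6-C8 bond order of 1.51. The other two ring bonds on the list show a C3-C6 bond order of 1.30 and a C8-C1 bond order of 1.34. The silicon itself is held by an Si4-C3 bond order of 0.42 and an Si4-C9 bond order of 0.41. As for progress along the path, Si4-C3 has made 50% of its change in bond order, and Si4-C9 has made 51% of its change in bond order. The two forming and breaking bonds have made 51% of their change in bond order on average, and the structure has a synchronicity of 0.99 at the transition state. On the overall character of this saddle point, the blind forecast that the transition state would be central holds: this is a central transition state.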